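The forecaster saw the structures, the bonds that change, the level and the medium, and it saw no number of the calculation. It had the drawing of the step and what can be read from it: `[CH:2]#[N+:8][S-:5].CC(=O)O[CH:1]=[C:4](C)C>>CC(=O)O[C@@H:1]1[CH:2]=[N:8][S:5][C:4]1(C)C`.

The step drawn here, read from left to right, is a 1,3-dipolar cycloaddition of a nitrile sulfide to an alkene.

What does the drawing show? Partner A is `[CH:2]#[N+:8][S-:5]`, which bears C2, S5 and N8, and partner B is `CC(=O)O[CH:1]=[C:4](C)C`, which bears C1 and C4. Partner A is a chain of three heavy atoms, with C2 at one end, N8 in the middle and S5 at the other end. Partner B has a double bond between C1 and C4. C1 bears the acetoxy group and one hydrogen, and C4 bears two methyl groups. Two bonds form, C2-C1 and S5-C4. The first joins the carbon end of partner A to the carbon with the acetoxy group, and the second joins the sulfur end to the carbon with the two methyl groups. The product holds a five-membered ring.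

What would the two new bonds look like at the saddle point, judged from the structures alone? The forecaster reasoned that C4 should be the nucleophilic end of partner B. It reasoned that C2 should be the electrophilic end of partner A. It concluded that the pairing drawn here would miss the strongest orbital match, and that the bond to sulfur would trail. The forecaster argued that the large sulfur atom and the two methyl groups on C4 should hold S5-C4 out. It expected C2-C1 to tighten between a small carbon end and a carbon with one substituent. The forecaster expected S5-C4 to stretch well beyond C2-C1.

Where along the path would the saddle point lie? The forecaster reasoned that a reactive dipole and a strongly exothermic addition should give an early transition state.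

How high would the barrier be? The forecaster thought that the mismatched pairing would raise the barrier. The methyl groups on C4 should raise it too, and the zero-point correction should add to it.

Now the optimised structures, beginning with the carbon-carbon bond. The calculation has C2-C1 measuring 1.52 Å at the product end of the path and C2-C1 measuring 2.17 Å at the transition state. The forecast of 2.20 Å for C2-C1 was 0.03 Å too long, which counts as a hit.

The bond to sulfur comes next. Here the path shows S5-C4 measuring 1.88 Å at the product end of the path and S5-C4 measuring 2.86 Å at the transition state. The forecast of 2.60 Å for S5-C4 was 0.26 Å too short.

Charges are IAO charges and bond orders are Wiberg bond orders in the IAO basis, at B3LYP-D3(BJ)/def2-SVP. How far have the two new bonds come at the saddle point? The computed structure carries a C2-C1 bond order of 0.32 at the transition state and an S5-C4 bond order of 0.23. C2-C1 has covered 32% of the way to its product bond order, and S5-C4 has covered 25% of the way to its product bond order. C2-N8 is drawn triple in partner A and double in the product, and C1-C4 is drawn double in partner B and single in the product. For these two the calculation has a C2-N8 bond order of 2.22 at the transition state and a C1-C4 bond order of 1.53. The path has a single stage, with a synchronicity of 0.86 at the transition state. The two forming bonds have made 29% of their change in bond order on average at the transition state. The blind forecast that the transition state would be early holds: the saddle point is early.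

Has charge moved between the partners by that point? Partner A has taken up 0.04 e of charge at the transition state, and partner B has given up 0.04 e of charge at the transition state. The sulfur end carries -0.13 e on S5 at the reactant end of the path and -0.02 e on S5 at the transition state.

The energies remain. The level is ωB97M-V/def2-TZVP//B3LYP-D3(BJ)/def2-SVP in the gas phase and the energies are given in electronic energy with zero-point energy, unless something else is named; a barrier is counted from the separated molecules.

What do the frontier orbitals of the separate partners look like? Partner A has the HOMO of partner A at -6.3 eV at B3LYP-D3(BJ)/def2-SVP and the LUMO of partner A at -0.7 eV at B3LYP-D3(BJ)/def2-SVP. Partner B has the HOMO of partner B at -6.3 eV at B3LYP-D3(BJ)/def2-SVP and the LUMO of partner B at -0.2 eV at B3LYP-D3(BJ)/def2-SVP. The gap from the HOMO of partner A to the LUMO of partner B at B3LYP-D3(BJ)/def2-SVP, 6.0 eV, is larger than the gap from the HOMO of partner B to the LUMO of partner A at B3LYP-D3(BJ)/def2-SVP, 5.7 eV.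

What does it cost to bring each partner into its shape at the saddle point? The electronic distortion energy of partner B at B3LYP-D3(BJ)/def2-SVP in the gas phase, 9.3 kcal/mol, is smaller than that of partner A, 15.2 kcal/mol. The 15.2 kcal/mol of electronic energy to distort partner A, the 9.3 kcal/mol of electronic energy to distort partner B and the electronic interaction energy of -18.0 kcal/mol between them add up to the barrier of 6.5 kcal/mol in electronic energy above the separated molecules at B3LYP-D3(BJ)/def2-SVP in the gas phase.

How much energy does the whole step release? The two sides of the drawing stand apart by a -46.3 kcal/mol reaction energy in electronic energy with zero-point energy between the separate, relaxed molecules of the two sides at ωB97M-V/def2-TZVP//B3LYP-D3(BJ)/def2-SVP in the gas phase.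

That leaves the height of the climb itself. The calculation arrives at a barrier in electronic energy with zero-point energy above the separated molecules at ωB97M-V/def2-TZVP//B3LYP-D3(BJ)/def2-SVP in the gas phase that comes to 12.5 kcal/mol. The blind forecast of 14.0 kcal/mol for the barrier in electronic energy with zero-point energy above the separated molecules at ωB97M-V/def2-TZVP//B3LYP-D3(BJ)/def2-SVP in the gas phase was 1.5 kcal/mol too high, which counts as a hit.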